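As drawn in `[CH2:3]=[C:1](OC)[O:8][CH2:5][C:6]#[C:7]c1cccnc1`, C1 carries a methoxy group, the oxygen O8 and a double bond to the methylene end C3. O8 links C1 to the methylene carbon C5, and C5 is bonded to the alkyne carbon C6. The second alkyne carbon, C7, carries a pyridine ring. The step, with its reacting atoms labelled, is `CO[C:1](=[CH2:3])[O:8][CH2:5][C:6]#[C:7]c1cccnc1>>CO[C:1]([CH2:3][C:7](c1cccnc1)=[C:6]=[CH2:5])=[O:8]`.

The step drawn here, read from left to right, is a propargyl Claisen-type [3,3]-sigmatropic rearrangement to an allene.

The drawing marks the essential change: C3-C7 forms and O8-C5 breaks. The remaining bonds of the chain are redrawn to match. C1-O8 rises to a double bond, C3-C1 drops to a single bond, C5-C6 rises to a double bond, and C6-C7 drops to a double bond. C1 thereby becomes the carbon of an ester group, and C5, C6 and C7 make up the allene.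

The forecaster reasoned that a cyclic shift of bonds over C3, C1, O8, C5, C6 and C7 would run in one continuous stage. The forecaster thought that the methoxy group on C1 would support positive charge at C1 and that O8-C5 should stretch before C3-C7 forms. The forecaster judged that the pyridine ring on C7 should lower the barrier by conjugating with the developing allene. It reasoned that deforming the linear alkyne would cost more than in an allyl system. The forecaster concluded that the energy gained from the new carbonyl should compensate for that cost. It reasoned that an exothermic reaction with the breaking bond running ahead should have a central transition state.

Unless something else is named, an energy here is an electronic energy at B3LYP-D3(BJ)/def2-SVP in the gas phase and a barrier is counted from the minimum at the reactant end of the path. The charges are IAO charges and the bond orders are of Wiberg's kind, in the IAO basis.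

For C3-C7 and O8-C5 on the climb, the point at 25% of the stretch of the path in which the bonds change has an electronic energy at B3LYP-D3(BJ)/def2-SVP in the gas phase of 17.1 kcal/mol above the minimum at the reactant end of the path, with 2.41 Å for C3-C7 (bond order 0.17), 1.64 Å for O8-C5 (0.69).

Where does the transition state lie? The transition state comes at 36% of the stretch of the path in which the bonds change.

How high is the barrier? The calculation gives a 23.3 kcal/mol barrier above the minimum at the reactant end of the path, in electronic energy at ωB97M-V/def2-TZVP//B3LYP-D3(BJ)/def2-SVP in the gas phase. Along the path itself, the climb comes to an 18.7 kcal/mol barrier above the minimum at the reactant end of the path, in electronic energy at B3LYP-D3(BJ)/def2-SVP in the gas phase. The blind forecast of 25.0 kcal/mol for the barrier in electronic energy above the minimum at the reactant end of the path at B3LYP-D3(BJ)/def2-SVP in the gas phase came out 6.3 kcal/mol too high.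

As for the position of the saddle point, the blind forecast that the transition state would be central does not hold: the two forming and breaking bonds have made 35% of their change in bond order at the transition state, on average: by that measure (under 40% early, over 60% late) it is early; where it lies on the way, in per cent of the stretch, is another measure.

For the bond that breaks, O8-C5 reaches half of its change at 41% of the stretch of the path in which the bonds change. For the bond that forms, C3-C7 reaches half of its change at 51% of that stretch. The blind forecast that O8-C5 would change before C3-C7 along the path has the numbers leaning in its favour: they put O8-C5 ahead, though not by enough on every measure for a firm call.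

Regarding the profile as a whole, the forecast that the path would run in one stage holds: the path runs in one stage.

Toward the close of the stretch, the atoms to look at are again C3, C7, O8 and C5: the point at 97% of the stretch of the path in which the bonds change has an electronic energy at B3LYP-D3(BJ)/def2-SVP in the gas phase of 18.4 kcal/mol below the minimum at the reactant end of the path, with 1.62 Å for C3-C7 (bond order 0.90), 2.35 Å for O8-C5 (0.04).

At 97% of that stretch the path is not yet at its end: the energy there lies 23.1 kcal/mol above the minimum at the product end of the path. The step has a reaction energy of -41.5 kcal/mol between the minima at the two ends of the path, in electronic energy at B3LYP-D3(BJ)/def2-SVP in the gas phase.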